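Start with the bonds that have to change in `C[C@@:1]1(C(F)F)[CH:4]=[CH:3][O:8]1>>C/[C:1](C(F)F)=[CH:4]/[CH:3]=[O:8]`: O8-C1 breaks, O8-C3 rises to a double bond, C4-C1 rises to a double bond, and C3-C4 drops to a single bond. Count them with me: one bond is lost, three change their order, and no new connection appears between atoms that were apart. As drawn, from left to right, this step is a four-electron ring opening of a 2H-oxete.

Now read the left-hand structure. The reactant holds a ring of four atoms. Walk round it and you meet C1, C4, C3 and O8, then C1 again. What does C1 carry? A methyl group and a difluoromethyl group, besides its two ring neighbours, which makes four different neighbours in all. And the other ring atoms? C4 and C3 each carry one hydrogen and share the ring's double bond, while O8 is joined to C1 and C3.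

Then the right-hand structure. What is left of the ring? Nothing: you have an open chain running from C1 through C4 and C3 to O8. C1 keeps its methyl and difluoromethyl groups and has three neighbours. C4 and C3 keep their hydrogens.

The connections you have from the drawing. The heights, the place of the transition state and the course of the bonds have to come from the calculation, and two conventions go with them. For everything that comes, barriers are counted from the minimum at the reactant end of the path; unless something else is named they are given in electronic energy, in the gas phase, at B3LYP-D3(BJ)/def2-SVP. The bond orders are of Wiberg's kind, in the IAO basis and the charges are IAO charges.

Let us walk the path from the reactant end, and look at the bond that has to go, O8-C1. 6% into the stretch of the path in which the bonds change, the electronic energy at B3LYP-D3(BJ)/def2-SVP in the gas phase stands at 10.0 kcal/mol above the minimum at the reactant end of the path; O8-C1 is 1.62 Å long (bond order 0.82).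

Now the saddle. Where does the transition state lie? The transition state comes at 58% of the stretch of the path in which the bonds change. How would you grade that position? Judged by how far the bond changes have come, the transition state is central. And how high does it stand? The calculation gives a barrier of 24.8 kcal/mol in electronic energy above the minimum at the reactant end of the path at B3LYP-D3(BJ)/def2-SVP in the gas phase. Beside it stands a barrier of 27.7 kcal/mol in electronic energy above the minimum at the reactant end of the path at ωB97M-V/def2-TZVP//B3LYP-D3(BJ)/def2-SVP in the gas phase.

Take O8-C1 again. Where on the path does it pass the middle of its change? O8-C1 is half changed at 56% of the stretch of the path in which the bonds change. And in how many stages do the bonds change? Along the path the bonds change in one stage.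

Stay with O8-C1 for one more look. 95% into the stretch of the path in which the bonds change, the electronic energy at B3LYP-D3(BJ)/def2-SVP in the gas phase stands at 15.0 kcal/mol above the minimum at the reactant end of the path; O8-C1 is 2.28 Å long (bond order 0.14). The point at 95% of that stretch is not the path's end: its energy stands 39.9 kcal/mol above the minimum at the product end of the path. The step as a whole has a reaction energy in electronic energy between the minima at the two ends of the path at B3LYP-D3(BJ)/def2-SVP in the gas phase that comes to -24.9 kcal/mol.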